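Question: for the rearrangement `C/[CH:3]=[CH:10]/[CH2:13][O:8][c:6]1[cH:11][cH:1][c:2](CO)[cH:4][cH:5]1>>C[C@H:3]([CH:10]=[CH2:13])[C@H:11]1[C:6](=[O:8])[CH:5]=[CH:4][C:2](CO)=[CH:1]1`, how high is the barrier, how long are the two reacting bonds at the saddle point, and where along the path does that saddle point lie?

The forecaster could see the two drawn structures, the list of bonds that change, the chair shape asked about, and the level and medium. It could see no energy, no length and no bond order. What the structures show is this. In the reactant `C/[CH:3]=[CH:10]/[CH2:13][O:8][c:6]1[cH:11][cH:1][c:2](CO)[cH:4][cH:5]1` an oxygen atom, O8, links the ring carbon C6 to the methylene carbon C13 of a four-carbon chain. That chain carries a double bond between C10 and C3 and ends in a methyl group on C3. In the product `[CH2:13]=[CH:10][C@@H:3](C)[C@@H:11]1[CH:1]=[C:2](CO)[CH:4]=[CH:5][C:6]1=[O:8]` the bond O8-C13 breaks and the bond C11-C3 forms. C11 is the ring carbon next to C6. The atoms C3, C10, C13, O8, C6 and C11 make up the six-membered ring of the transition state. The hydroxymethyl group stands on C2, across the ring from C6, and outside the reacting ring. In the product C6 and O8 are drawn as a carbonyl group, C13 and C10 as a terminal double bond, C10 and C3 as singly bonded, and both C3 and C11 have become stereocentres.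

On the barrier, the forecaster reasoned that the special stability of the benzene ring would be partly given up at the saddle point and gone in the product, so that the climb should be costly. It thought that the hydroxymethyl group would be almost neutral electronically and should change the step little. The forecaster argued that the methyl group on C3 would add slightly to the cost, since the new carbon-carbon bond would be made at a secondary carbon. On the geometry, the forecaster expected a fairly synchronous change in which the breaking carbon-oxygen bond would be stretched further than the forming carbon-carbon bond is advanced. It reasoned that the loss of the ring's stability should push the structure somewhat toward the product side. Weighing an elongated breaking bond against a fairly short forming one, the forecaster concluded that the saddle point should count as central.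

Now the calculation, starting with the geometry. The forming bond comes out with C11-C3 measuring 2.23 Å at the transition state, and it ends with C11-C3 measuring 1.58 Å at the product end of the path. On this distance, the blind forecast of 2.20 Å for C11-C3 at the transition state was 0.03 Å too short, which counts as a hit. The breaking bond starts with O8-C13 measuring 1.42 Å at the reactant end of the path, and the optimised saddle point has O8-C13 measuring 2.20 Å at the transition state. The forecast of 2.00 Å for O8-C13 was 0.20 Å too short.

How far has each bond come in electronic terms? A convention is needed here: by bond order is meant the Wiberg bond order in the IAO basis, by charge the IAO charge, at B3LYP-D3(BJ)/def2-SVP. The computed structure shows a bond order of 0.36 for C11-C3 at the transition state and a bond order of 0.24 for O8-C13. Expressed as progress, C11-C3 has covered 39% of the way to its product bond order, while O8-C13 has covered 74% of the way to its product bond order. The breaking bond leads, as forecast, but by this measure the change is less synchronous than the forecaster expected. The rest of the reacting ring shows a bond order of 1.48 for C6-O8, a bond order of 1.57 for C13-C10 and a bond order of 1.37 for C10-C3. The oxygen atom carries -0.33 e on O8 at the reactant end of the path and -0.45 e on O8 at the transition state. For the two reacting bonds as a pair, on average the two forming and breaking bonds stand at 57% of their change in bond order. As to the place of the saddle point on the path, the blind forecast that the transition state would be central holds: the saddle point is central.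

Last comes the energy, and its convention is stated once: energies are given in free energy (harmonic, 1 atm) at PBE0-D3(BJ)/def2-SVP//B3LYP-D3(BJ)/def2-SVP in the gas phase, unless something else is named, and a barrier is counted from the reactant at its lowest located minimum. The product side lies at a reaction energy of 12.7 kcal/mol in free energy (harmonic, 1 atm) between the separate, relaxed molecules of the two sides at PBE0-D3(BJ)/def2-SVP//B3LYP-D3(BJ)/def2-SVP in the gas phase. The chair saddle point corresponds to a 37.3 kcal/mol barrier in free energy (harmonic, 1 atm) above the reactant at its lowest located minimum at PBE0-D3(BJ)/def2-SVP//B3LYP-D3(BJ)/def2-SVP in the gas phase. Regarding that height, the blind forecast of 32.0 kcal/mol for the barrier in free energy (harmonic, 1 atm) above the reactant at its lowest located minimum at PBE0-D3(BJ)/def2-SVP//B3LYP-D3(BJ)/def2-SVP in the gas phase was 5.3 kcal/mol too low.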